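As drawn in `COC(=O)C[N+:7](=[CH2:8])[O-:4].N#Cc1cccc([C:9]#[CH:6])c1>>COC(=O)C[N:7]1[CH2:8][CH:6]=[C:9](c2cccc(C#N)c2)[O:4]1`, an ester-bearing methylene group sits on N7, a meta-cyanophenyl group sits on C9, and C8 and C6 carry hydrogen alone. N7 bears the formal positive charge and O4 the formal negative one. The step drawn here, read from left to right, is a 1,3-dipolar cycloaddition of a nitrone to an alkyne. Partner A is `[CH2:8]=[N+:7]([O-:4])CC(=O)OC`, which bears O4, N7 and C8, and partner B is `[CH:6]#[C:9]c1cccc(C#N)c1`, which bears C6 and C9.

The product shows what has to change. C8-C6 and O4-C9 are new bonds, and the atoms O4, N7, C8, C6 and C9 close into one five-membered ring. C8-N7 drops to a single bond, and C6-C9 drops from a triple to a double bond. The ester group and the cyano group stand outside that ring and are carried through unchanged.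

Two questions can be put to these structures: how high is the barrier, and how do C8-C6 and O4-C9 compare at the transition state? The forecaster thought that the bending of the triple bond out of linearity would add to the barrier. The forecaster judged C8-C6 to be the stronger new bond. It reasoned that C8 would attack C6, mistaking C8 for the nucleophilic end of the dipole, which in a nitrone is the oxygen. On that reasoning, C8-C6 should be the shorter of the two at the transition state and the further along in bond order, while O4-C9 should lag at the aryl-bearing carbon.

At the saddle point the reacting atoms O4, N7, C8, C6 and C9 form a ring of five atoms, and the optimised structure has a single imaginary frequency of 394i cm-1. Its two forming bonds show lengths of 2.16 Å for C8-C6 and 2.26 Å for O4-C9 at the transition state. For the carbon-carbon contact, the forecast of 2.20 Å for C8-C6 is 0.04 Å longer than the calculated value and counts as a hit. The forecast of 2.40 Å for O4-C9 is 0.14 Å longer than the calculated value and counts as a hit. The distances to set these against are a C8-C6 distance of 1.51 Å at the product end of the path and an O4-C9 distance of 1.37 Å.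

In what comes next, by bond order is meant the Wiberg bond order in the IAO basis, by charge the IAO charge, at B3LYP-D3(BJ)/def2-SVP. The structure carries a C8-C6 bond order of 0.35 at the transition state and an O4-C9 bond order of 0.25. Within the two partners, it shows a C8-N7 bond order of 1.39, a C6-C9 bond order of 2.46 and an N7-O4 bond order of 1.25. Counted between the two ends of the path, C8-C6 has made 35% of its change in bond order, and O4-C9 has made 23% of its change in bond order. On the relative standing of the two bonds, the blind forecast that C8-C6 would be further along than O4-C9 at the transition state has the numbers leaning in its favour: they put C8-C6 ahead, though not by enough on every measure for a firm call. For the pair, the calculation reports a synchronicity of 0.81 at the transition state, and the two forming bonds have made 29% of their change in bond order on average at the transition state. This is an early transition state, and along the path the bonds change in one stage.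

Now the height of the step. Unless the sentence names something else, read every energy as electronic energy with zero-point energy at ωB97M-V/def2-TZVP on geometries from B3LYP-D3(BJ)/def2-SVP in the gas phase and every barrier as measured from the separated molecules. On that footing the calculation arrives at a barrier of 9.5 kcal/mol above the separated molecules, in electronic energy with zero-point energy at ωB97M-V/def2-TZVP//B3LYP-D3(BJ)/def2-SVP in the gas phase. The blind forecast of 15.0 kcal/mol for the barrier in electronic energy with zero-point energy above the separated molecules at ωB97M-V/def2-TZVP//B3LYP-D3(BJ)/def2-SVP in the gas phase lies 5.5 kcal/mol over the calculated value.

What does it cost to bend each partner into shape, and what does their contact return? The 12.3 kcal/mol of electronic energy to distort partner A, the 9.8 kcal/mol of electronic energy to distort partner B and the electronic interaction energy of -20.1 kcal/mol between them add up to the barrier of 2.0 kcal/mol in electronic energy above the separated molecules at B3LYP-D3(BJ)/def2-SVP in the gas phase. Which partner gives up electrons on the way to this point? Partner A has given up 0.05 e of charge at the transition state, and partner B has taken up 0.05 e of charge at the transition state. In the frontier orbitals, the gap from the HOMO of partner A to the LUMO of partner B at B3LYP-D3(BJ)/def2-SVP, 4.4 eV, is smaller than the gap from the HOMO of partner B to the LUMO of partner A at B3LYP-D3(BJ)/def2-SVP, 6.2 eV.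

The step ends with a reaction energy that comes to -52.1 kcal/mol between the separate, relaxed molecules of the two sides, in electronic energy with zero-point energy at ωB97M-V/def2-TZVP//B3LYP-D3(BJ)/def2-SVP in the gas phase.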